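Start with what is drawn. Take the trifluoromethyl case, `C1CC[CH:7]=[N+:4]([O-:9])C1.C/[CH:5]=[CH:1]\C(F)(F)F>>C[C@@H:5]1[O:9][N:4]2CCCC[C@H:7]2[C@@H:1]1C(F)(F)F`, and beside it the alkene of the cyanomethyl case, `C/[CH:5]=[CH:1]\CC#N`. The cyclic nitrone is the same in both. Which bonds have to form? Two: C7 of the nitrone joins C1 of the alkene, and O9 joins C5, the carbon that bears the methyl group. The product carries a new five-membered ring.

What differs? Only the group on C1: trifluoromethyl in one member, cyanomethyl in the other. You are looking at a change directly on an atom that takes a new bond. Notice that in the cyanomethyl group a methylene stands between the cyano group and C1.

What would you expect from the structures alone? The forecaster reasoned that a nitrone should add faster to an alkene made more electron-poor. It reasoned that the trifluoromethyl group would pull directly on C1, while it thought the cyano group would act only through the methylene. The forecaster expected the trifluoromethyl member to have the lower barrier. It reasoned that the direction of addition and the stiff group beside the forming bond would shrink the difference, but it judged that they should not reverse it. It guessed a size for that difference too.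

What follows is electronic energy at ωB97M-V/def2-TZVP on geometries from B3LYP-D3(BJ)/def2-SVP in the gas phase, with each barrier counted from the separated molecules, wherever nothing else is named. On the order of the two barriers, the blind forecast that the trifluoromethyl member would have the lower barrier holds: the barrier in electronic energy above the separated molecules at ωB97M-V/def2-TZVP//B3LYP-D3(BJ)/def2-SVP in the gas phase for the trifluoromethyl member, 4.3 kcal/mol, is lower than that for the cyanomethyl member, 7.1 kcal/mol. The blind forecast of 2.0 kcal/mol for the gap by which the trifluoromethyl member would lie below the other, both barriers taken in electronic energy above the separated molecules at ωB97M-V/def2-TZVP//B3LYP-D3(BJ)/def2-SVP in the gas phase, came out 0.8 kcal/mol too small, which counts as a hit. In the calculation, the barrier in electronic energy above the separated molecules at ωB97M-V/def2-TZVP//B3LYP-D3(BJ)/def2-SVP in the gas phase of the cyanomethyl member lies 2.8 kcal/mol above that of the trifluoromethyl member.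

Now open each transition state. Charges are IAO charges and bond orders are Wiberg bond orders in the IAO basis, at B3LYP-D3(BJ)/def2-SVP. The group stands on C1. The bond to ask about next is C7-C1. C7-C1 at the transition state of the trifluoromethyl member, 2.26 Å, is longer than that bond at the transition state of the cyanomethyl member, 2.22 Å. And the other new bond, O9-C5? O9-C5 at the transition state of the trifluoromethyl member, 2.02 Å, is shorter than that bond at the transition state of the cyanomethyl member, 2.06 Å. How evenly do the two bonds change? C7-C1 and O9-C5 are about equally far along at the transition state of the cyanomethyl member. Where does the saddle point sit on the path? The transition state is early in both members.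

What charge sits on the two alkene carbons? The charge on C1 at the transition state of the trifluoromethyl member, -0.29 e, is more negative than that at the transition state of the cyanomethyl member, -0.20 e, and the charge on C5 at the transition state of the cyanomethyl member, -0.05 e, is more negative than that at the transition state of the trifluoromethyl member, -0.02 e. And the two nitrone atoms that react, C7 and O9? The two members are about the same in the charge on C7 and the charge on O9, all at the transition state.

Where does the step end? The reaction energy in electronic energy between the separate, relaxed molecules of the two sides at ωB97M-V/def2-TZVP//B3LYP-D3(BJ)/def2-SVP in the gas phase for the cyanomethyl member, -36.9 kcal/mol, is higher than that for the trifluoromethyl member, -38.0 kcal/mol.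

Now take the barriers once more, at the level of the geometries. The barrier in electronic energy above the separated molecules at B3LYP-D3(BJ)/def2-SVP in the gas phase for the trifluoromethyl member, -1.8 kcal/mol, is lower than that for the cyanomethyl member, 2.0 kcal/mol.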